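Groups at the reacting atoms, straight off the drawing: `CC(=O)c1ccc([C@:3]2(C)[CH2:9][C:6](=O)[O:2]2)cc1>>CC(=O)c1ccc([C:3](C)=[CH2:9])cc1.O=[C:6]=[O:2]`. C3 carries a methyl group and a para-acetylphenyl ring, and its other two bonds go to O2 and C9. Those four groups on C3 are all different, and the drawing marks C3 as a stereocentre. C9, next door, is a methylene: two hydrogens and no substituent of any kind. C6 is a carbonyl carbon, with a double bond to an unlabelled oxygen and single bonds to C9 and O2. O2 is the ring oxygen, bonded to C6 and C3, so C6 and its two oxygens make up an ester group held inside the ring. The aryl ring stands directly on C3, and the acetyl group sits on that ring para to C3. None of the acetyl group's bonds change between the two sides of the drawing. Going round the four-membered ring: C3, C9, C6, O2 and back to C3. On the right stand two molecules: the alkene `[CH2:9]=[C:3](C)c1ccc(C(C)=O)cc1`, which keeps the methyl group and the aryl ring on C3, and carbon dioxide, `O=C=O`.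

The step drawn here, read from left to right, is a loss of carbon dioxide from a beta-lactone ([2+2] cycloreversion to an alkene).

Now the bookkeeping, atom by atom. C9-C6 breaks, and C3-O2 breaks. These two ring bonds share no atom, so the four-membered ring comes apart into two fragments of two atoms each: C3 with C9, and O2 with C6. C9-C3 rises to a double bond, and that is the alkene of the product. O2-C6 rises to a double bond, which leaves C6 with two double bonds to oxygen: one to O2 and one to the oxygen it carried all along. Every pair of atoms bonded on the right was already bonded on the left, so this step joins no atoms that were apart. No hydrogen moves. C3 goes from four neighbours to three, and the alkene has no stereocentre there. C9 keeps both its hydrogens and ends as the terminal methylene of the alkene. C6 ends with two neighbours, both oxygen. One molecule goes to two, and neither side has a formal charge. The two breaking bonds are the ones to watch along the path.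

Energies are electronic, at B3LYP-D3(BJ)/def2-SVP in the gas phase, counted from the minimum at the reactant end of the path; how far a bond has come means the share made of its change in Wiberg bond order between the path's two ends. This step's barrier is 32.6 kcal/mol and its reaction energy -14.2 kcal/mol. The saddle point in numbers: C9-C6 1.73 Å (bond order 0.63) and C3-O2 2.23 Å (bond order 0.15). At the saddle point the two breaking bonds have come 58% of their way on the mean; its class, 142 steps computed alike, has a median of 59%, with eight of ten from 57% to 60%: this step lies at the lower edge of that span, within a point of its end. Up to a reaction energy of -14.7 kcal/mol, their median, these steps make up the more downhill half, with saddle points at a median of 59%; the other half at 59%: within a point of each other: in this class the two halves do not part; this step is of the less downhill half. Taken class by class, 87 classes computed alike: the classes' saddle points lie at a median of 27% in the third with the most downhill median reaction energies (-107.9 kcal/mol to -31.5 kcal/mol), 39% in the middle third, 51% in the third at the uphill end (-9.5 kcal/mol to +39.7 kcal/mol); this step's class, at -14.7 kcal/mol, belongs to the middle third; for related steps textbooks know this direction, the more downhill the earlier the saddle point, as the Hammond postulate. Of every 100 steps of this step's class 0 have the bond in C9-C6's place further along at the saddle point, 98 the one in C3-O2's place, and in 2 the two are level or no call can be made; in this step C3-O2 is the further along. In this step's class the bonds have come within 2 points of the class's median in eight of ten or more of the steps: so much to allow for on a next step of the class.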